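Which bonds do I have to make and break in `O[CH2:4][C:6]#[C:8][NH2:2]>>O/[CH:4]=[CH:6]\[C-:8]=[NH2+:2]`? C6-H4 forms. C4-H4 breaks. So H4 travels from C4 to its neighbour C6. C4 keeps the oxygen and one hydrogen of its own. C4-C6 rises to a double bond. C8-C6 drops to a single bond. N2-C8 rises to a double bond. I write down the formal charges of the drawn product: plus on N2, minus on C8. That is the bookkeeping done, and I move on.

The path needs a saddle point. I take it as optimised at B3LYP-D3(BJ)/def2-SVP in the gas phase, with the minima on both sides optimised at that level too. At the saddle point, three of the five named atoms, C4, C6 and H4, form a ring, and N2-C8 lies outside it.

The drawing gives me no height. For that I turn to the calculation. How high is this barrier? What does the reaction energy come to? How far does each number differ from level to level? I take these in turn.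

Unless something else is named, an energy here is an electronic energy at B3LYP-D3(BJ)/def2-SVP in the gas phase, and a barrier is counted from the minimum at the reactant end of the path. The climb to the saddle point comes out as a barrier of 51.7 kcal/mol in electronic energy above the minimum at the reactant end of the path at B3LYP-D3(BJ)/def2-SVP in the gas phase. Between the two ends of the path I note a reaction energy in electronic energy between the minima at the two ends of the path at B3LYP-D3(BJ)/def2-SVP in the gas phase that comes to 4.7 kcal/mol.

Now I keep the geometries and change the level. The next level comes in as a single point on them. This single point gives a barrier of 52.1 kcal/mol in electronic energy above the minimum at the reactant end of the path at B3LYP/def2-SVP//B3LYP-D3(BJ)/def2-SVP in the gas phase. For the two ends it gives a reaction energy in electronic energy between the minima at the two ends of the path at B3LYP/def2-SVP//B3LYP-D3(BJ)/def2-SVP in the gas phase that comes to 5.3 kcal/mol. I commit that shift to paper as well: set against B3LYP-D3(BJ)/def2-SVP, B3LYP/def2-SVP//B3LYP-D3(BJ)/def2-SVP moves the barrier, counted from the minimum at the reactant end of the path, by 0.3 kcal/mol, which counts as about the same, both in electronic energy in the gas phase.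

One level remains, again a single point on those geometries. Here I read a barrier of 58.8 kcal/mol in electronic energy above the minimum at the reactant end of the path at M06-2X/def2-TZVP//B3LYP-D3(BJ)/def2-SVP in the gas phase. For the two ends I note a reaction energy in electronic energy between the minima at the two ends of the path at M06-2X/def2-TZVP//B3LYP-D3(BJ)/def2-SVP in the gas phase that comes to 10.3 kcal/mol. Set against B3LYP-D3(BJ)/def2-SVP, M06-2X/def2-TZVP//B3LYP-D3(BJ)/def2-SVP raises the barrier, counted from the minimum at the reactant end of the path, by 7.0 kcal/mol, both in electronic energy in the gas phase.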